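Next to the metal we meet the groups we can read straight off the step as drawn: `[Ru:1]<-1(=[CH:6]c2ccc(F)cc2)(<-[P](C2CCCCC2)(C2CCCCC2)C2CCCCC2)([Cl:3])(<-[CH2:5]=[CH:2]1[C@@H](OC(=O)C)C#N)[Cl:4]>>[Ru:1]1([C@@H:6](c2ccc(cc2)F)[CH2:5][C@H:2]1[C@H](C#N)OC(C)=O)(<-[P](C1CCCCC1)(C1CCCCC1)C1CCCCC1)([Cl:3])[Cl:4]`. The ligands of Ru1 at the start include tricyclohexylphosphine and two chloride ligands. The remaining groups are the ones we follow on this board. C6 is doubly bonded to Ru1 and carries a fluorophenyl ring, with the fluorine para to C6. C2 and C5 are the alkene carbons, held side-on to Ru1; C5 is a terminal methylene, and C2 carries a carbon bearing a nitrile and an acetoxy group. The step is a cycloaddition of a bound alkene to a ruthenium-carbon double bond. Now we follow the atoms. As drawn, C6-C5 forms; the side-on hold of the alkene gives way to a bond from C2 to Ru1. At the end we draw a ring of Ru1, C6, C5 and C2, with the phosphine and both chlorides still on Ru1, the fluorophenyl ring still on C6 and the substituted carbon still on C2. This is one step of the cycle, from a complex taken as formed.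

The drawing leaves several things open, and we write them on the board. How far apart are C6 and C5 in the transition state? How much does the alkene bond stretch on the way? Does C5 let go of the metal? What do the chlorides do? How tall is the barrier, and which way does the energy go?

OrbMol v2 (a neural network potential) provided the coordinates and energies; OrbMol v2 imitates ωB97M-V/def2-TZVPD; a small network trained at this level on like steps corrected energies and geometries alike. All three points were computed with paired spins, as a singlet.

We begin with the carbon that starts out doubly bonded to the metal. Ru1-C6 is 1.84 Å before the step, 1.86 Å at the saddle point and 1.97 Å after the step. Next comes the alkene. At the saddle point C2-C5 reads 1.42 Å; it is 1.36 Å before the step and 1.56 Å after the step. Then we turn to the new bond. C6-C5 moves from 2.02 Å at the saddle to 1.59 Å after the step. Ru1-C2 moves from 2.11 Å at the saddle to 1.96 Å after the step. Though it is not drawn, at the end C5 is in contact with Ru1; Ru1-C5 runs from 2.25 Å at the saddle to 2.23 Å after the step. The frame around the metal answers too. At the transition state the angle C6-Ru1-C2 comes to 95°; it is 106° before the step and 86° after the step. The angle Cl3-Ru1-Cl4 moves from 169° through 170° at the saddle point to 177°.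

Now we turn to the energies. Values are gas-phase electronic energy, counted from the starting minimum. The path passes through a saddle point 2.1 kcal/mol above the start. One initial conformer lies behind the barrier. Our board also gives 4.8 kcal/mol for the reverse step. The end lies 2.7 kcal/mol below the start. Zero-point energy is left out of the electronic energies. In one direction, forward or back, the barrier lies near the error of the method.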